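Start with the groups on the reacting atoms, as you can read them from the drawing: a phenyl ring sits on one carbon of the left-hand ring, and an acetyl group sits on one carbon of the alkyne. Here is the reaction as drawn: `O=c1o[c:9](-c2ccccc2)[cH:4][cH:5][cH:2]1.CC(=O)[C:3]#[CH:6]>>CC(=O)[C:3]1=[CH:6][C@@:9]2(c3ccccc3)OC(=O)[C@@H:2]1[CH:5]=[CH:4]2`. The step drawn here, read from left to right, is a Diels-Alder reaction of a 2-pyrone with an alkyne.

What is each molecule? On the left stands the pyrone, a six-membered ring of five carbons and one oxygen, with a carbonyl group on the ring. Read round from the ring oxygen and you meet C9, which carries the phenyl ring, then C4, C5 and C2, each with one hydrogen; C2 is bonded to the carbonyl carbon. Beside it stands the alkyne, with C3 and C6 joined by a triple bond; C3 carries the acetyl group and C6 a hydrogen. And on the right? One molecule, a bicyclic lactone.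

Which bonds are new? C2-C3 forms and C9-C6 forms. Which are gone? No pair of atoms bonded on the left stands apart on the right. In the drawing, C4-C9 drops to a single bond, C2-C5 drops to a single bond, and C5-C4 rises to a double bond. C3-C6 is a double bond on the right.

What sits at the new bonds? C9 bears the phenyl ring, the ring oxygen, C4 and C6, and it has no hydrogen. C2 bears a hydrogen, the carbonyl carbon, C3 and C5. C3 bears the acetyl group, and C6 bears a hydrogen.

Reaction energies are differences between the separate, relaxed molecules of the two sides; electronic energies in the gas phase are used throughout; both levels are run on one set of geometries, from B3LYP-D3(BJ)/def2-SVP. For this step the calculation gives a reaction energy of -37.1 kcal/mol at B3LYP-D3(BJ)/def2-SVP and of -41.0 kcal/mol at ωB97M-V/def2-TZVP: the reaction energy shifts by -3.9 kcal/mol. For this class (389 counted steps), shifts run from -3.2 kcal/mol to -1.2 kcal/mol in eight cases of ten, with a median of -2.1 kcal/mol; among those counted, this step lies under that span. With a further step of this class in hand, the class's rule gives that step's reaction energy at ωB97M-V/def2-TZVP as the one at B3LYP-D3(BJ)/def2-SVP less 2.1 kcal/mol, usually to within 1.1 kcal/mol, that span's farthest reach from its median; the margin is on the shift between the two levels alone, not on how accurate either level is. Worked on this step, -37.1 kcal/mol less 2.1 kcal/mol makes -39.2 kcal/mol; the value computed at ωB97M-V/def2-TZVP is -41.0 kcal/mol, a gap of 1.8 kcal/mol, outside the margin.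

How often such an estimate holds was counted on some computed cases of the class; for further cases it may hold less often.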